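In the reaction `CCOC(=O)[C:9]1=[CH:7][C:6](C)(C)[S:3][CH:2]=[CH:8]1>>CCOC(=O)/[C:9]([CH:7]=[C:6](C)C)=[CH:8]/[CH:2]=[S:3]`, the reacting atom C6 carries two methyl groups, C9 carries the ethyl ester group, and C2, C7 and C8 each carry one hydrogen. As drawn, from left to right, this step is a six-electron ring opening of a 2H-thiopyran, in which the bond from sulfur to the saturated ring carbon breaks, to an open-chain thiocarbonyl compound with a cis middle double bond. The reactant is a six-membered ring of one sulfur atom and five carbon atoms. S3 is bonded to C2 and to C6 by single bonds, and the ring double bonds are C7-C9 and C8-C2, linked through the single bond C9-C8. The product has no ring: it is an open chain that branches at C9. One branch is the chain of C9, C8, C2 and S3, with the thiocarbonyl sulfur at its end. The other branch is the chain of C9, C7 and C6. S3-C6 breaks, and no new bond joins two atoms that were apart in the reactant. S3-C2 rises to a double bond, C6-C7 rises to a double bond, and C9-C8 rises to a double bond. C7-C9 drops to a single bond, and C8-C2 drops to a single bond. The energies are electronic, in the gas phase; each reaction energy is taken between the reactant and the product, each at its lowest located minimum; both levels are run on one set of geometries, from B3LYP-D3(BJ)/def2-SVP. The reaction energy of this step is 13.8 kcal/mol at B3LYP/def2-SVP, 16.3 kcal/mol at B3LYP-D3(BJ)/def2-SVP, a shift of +2.5 kcal/mol. For this class (290 counted steps), the shift has its median at +2.7 kcal/mol; +1.4 kcal/mol to +4.0 kcal/mol holds eight of ten; among those counted, this step lies inside that span. Given a further step of the class, the class's rule gives that step's reaction energy at B3LYP-D3(BJ)/def2-SVP as the one at B3LYP/def2-SVP plus 2.7 kcal/mol, usually to within 1.3 kcal/mol, that span's farthest reach from its median; it is the shift's spread that the margin measures: how near either level comes to the true value is another matter. Worked on this step, 13.8 kcal/mol plus 2.7 kcal/mol makes 16.5 kcal/mol, where B3LYP-D3(BJ)/def2-SVP gives 16.3 kcal/mol, a gap of 0.2 kcal/mol, inside the margin.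

How often such an estimate holds was counted on some computed cases of the class; for further cases it may hold less often.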